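Look at `C=[CH:3][CH2:7][CH:6](N)[NH2:5]>>N[CH:6]=[CH2:7].C=[CH:3][NH2:5]`, and you can name the bonds to make and break: N5-C3 has to form, C7-C3 and N5-C6 have to break. The steps of one class all share one pattern of changing bonds between the same elements; in this step a carbon-nitrogen bond forms, a carbon-carbon bond breaks, a carbon-nitrogen bond breaks and a carbon-carbon single bond becomes a double bond; the members are steps that start from one molecule, taken from two public data sets and computed anew. The sorting looks at the changing bonds and at which of them share an atom, at nothing beyond in the molecule; the members hold up to 10 non-hydrogen atoms.

What are you starting from? The reactant `C=[CH:3][CH2:7][CH:6](N)[NH2:5]` is an open chain of four carbons, and you can walk along it from the amine end. C6 carries one hydrogen and two amino groups, N5 and another that has no label. C7 is the methylene group joining C6 to C3. C3 carries one hydrogen and a double bond to the terminal methylene carbon, which makes the other end of the chain a vinyl group. What does N5 bring to the step? It is an amino group with two hydrogens, and its nitrogen is the atom that changes partner, from C6 to C3. Where do the reacting atoms stand at the saddle point? N5, C3, C7 and C6 form a ring of four atoms there. And what comes out? You get two molecules of vinylamine, `N[CH:6]=[CH2:7]` and `C=[CH:3][NH2:5]`: in one, C6-C7 rises to a double bond and C6 bears the unlabelled amino group; in the other, C3 bears N5 where it bore C7.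

Gas phase, electronic energies, barriers from the minimum at the reactant end of the path; the geometries come from B3LYP-D3(BJ)/def2-SVP. Between M06-2X/def2-TZVP and ωB97M-V/def2-TZVP this step's barrier moves by -0.3 kcal/mol: from 78.4 kcal/mol to 78.1 kcal/mol. In its class, 419 steps computed alike, the same change comes to +0.1 kcal/mol in the median and to between -1.2 kcal/mol and +1.2 kcal/mol in eight of ten: this step lies inside that span. In the median the class hardly moves, by +0.1 kcal/mol: what matters is the allowance; take the barrier at M06-2X/def2-TZVP of a next step computed alike and add the median of its class; the barrier at ωB97M-V/def2-TZVP should lie within 1.3 kcal/mol of that: it held in eight of ten or more of these steps. Taken as it is, this step's barrier at M06-2X/def2-TZVP misses the one at ωB97M-V/def2-TZVP by 0.3 kcal/mol; once the median is added the distance is 0.4 kcal/mol (the sum: 78.5 kcal/mol): within the allowance; for this one step adding the median widens the miss. This step belongs to the 419 steps counted.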